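A: Take `CCOC(=O)[C@@H:3]([CH:1]=[CH2:2])[N+:4](C)(C)[O-:5]>>CCOC(=O)/[CH:3]=[CH:1]/[CH2:2][O:5][N:4](C)C`. C2-O5 has to form and C3-N4 has to break.

B: What else changes between the two drawings?

A: In the reactant, C3 carries the ester group, a vinyl group made of C1 and C2, and N4. N4 holds two methyl groups and O5, with a formal plus charge on N4 and a formal minus charge on O5. In the product, C1-C3 rises to a double bond, C2-C1 drops to a single bond, and O5 stays bonded to N4. The step drawn here, read from left to right, is a [2,3]-Meisenheimer rearrangement of an allylic amine oxide.

B: Where was the saddle point located?

A: The saddle point and the minima on both sides were optimised at B3LYP-D3(BJ)/def2-SVP. Every other level here is a single point on those geometries. At the optimised saddle point, the ester carbonyl group is s-cis to the forming C1-C3 double bond.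

B: How high is the barrier, and how far does the number differ from level to level?

A: A word on the counting: unless something else is named, barriers are counted from the reactant at its lowest located minimum and given in electronic energy, in the gas phase, at B3LYP-D3(BJ)/def2-SVP.

B: Shifts before barriers, then. What does the dispersion term do?

A: At B3LYP-D3(BJ)/def2-SVP, in electronic energy, the D3(BJ) dispersion term moves the barrier, counted from the reactant at its lowest located minimum, by 0.4 kcal/mol: the two values count as about the same.

B: And on going to PBE0-D3(BJ)/def2-TZVP?

A: From B3LYP-D3(BJ)/def2-SVP to PBE0-D3(BJ)/def2-TZVP//B3LYP-D3(BJ)/def2-SVP the barrier, counted from the reactant at its lowest located minimum, rises by 4.2 kcal/mol; both barriers are in electronic energy in the gas phase.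

B: What about ωB97X-D/6-311+G(d,p)?

A: From B3LYP-D3(BJ)/def2-SVP to ωB97X-D/6-311+G(d,p)//B3LYP-D3(BJ)/def2-SVP the barrier, counted from the reactant at its lowest located minimum, rises by 6.7 kcal/mol; both barriers are in electronic energy in the gas phase.

B: Now the barriers themselves, in the same order. What stands at the level of the geometry?

A: The saddle point shows a barrier that comes to 3.2 kcal/mol above the reactant at its lowest located minimum, in electronic energy at B3LYP-D3(BJ)/def2-SVP in the gas phase. With the dispersion term left off, the calculation has a barrier that comes to 3.6 kcal/mol above the reactant at its lowest located minimum, in electronic energy at B3LYP/def2-SVP//B3LYP-D3(BJ)/def2-SVP in the gas phase.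

B: And the remaining two levels?

A: The next entry is a barrier that comes to 7.4 kcal/mol above the reactant at its lowest located minimum, in electronic energy at PBE0-D3(BJ)/def2-TZVP//B3LYP-D3(BJ)/def2-SVP in the gas phase. The series closes with a barrier that comes to 9.9 kcal/mol above the reactant at its lowest located minimum, in electronic energy at ωB97X-D/6-311+G(d,p)//B3LYP-D3(BJ)/def2-SVP in the gas phase.

B: What separates the two ends of the step, the reactant and the product?

A: The geometry's own level yields a -20.6 kcal/mol reaction energy between the reactant and the product, each at its lowest located minimum, in electronic energy at B3LYP-D3(BJ)/def2-SVP in the gas phase. With the dispersion term left off, the step has a -25.5 kcal/mol reaction energy between the reactant and the product, each at its lowest located minimum, in electronic energy at B3LYP/def2-SVP//B3LYP-D3(BJ)/def2-SVP in the gas phase. The next entry is a -17.6 kcal/mol reaction energy between the reactant and the product, each at its lowest located minimum, in electronic energy at PBE0-D3(BJ)/def2-TZVP//B3LYP-D3(BJ)/def2-SVP in the gas phase. The series closes with a -16.7 kcal/mol reaction energy between the reactant and the product, each at its lowest located minimum, in electronic energy at ωB97X-D/6-311+G(d,p)//B3LYP-D3(BJ)/def2-SVP in the gas phase.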